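`C[C@:8]1([CH:5]=O)[CH:6]=[CH:4][CH:9]=[C:3]1c1ccccn1`

How high is the barrier of the step below, and how does its number vary with the level of theory?

The ring has five carbons. C8 carries a methyl group and a formyl group, whose carbon is C5. One ring neighbour of C8, C3, carries a pyridyl group, and the other, C6, carries one hydrogen. The reaction as drawn is `C[C@:8]1([CH:5]=O)[CH:6]=[CH:4][CH:9]=[C:3]1c1ccccn1>>C[C:8]1=[C:3](c2ccccn2)[CH:9]=[CH:4][C@@H:6]1[CH:5]=O`. The bond C5-C8 breaks and the new bond C5-C6 forms. C8-C3 and C4-C9 rise to double bonds, while C6-C4 and C9-C3 drop to single bonds. C6 becomes the saturated ring carbon and C8 joins the diene. As drawn, from left to right, this step is a [1,5]-sigmatropic shift of an acyl group around a cyclopentadiene ring.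

From the structures one would expect an acyl group to migrate with ease. The forecaster reasoned that the carbonyl carbon could use its empty π orbital to reach both ring termini in the transition state. It expected a barrier lower than that of a migrating alkyl group. The forecaster argued that the reactant would pay for a quaternary C8 beside the pyridyl-bearing C3. It reasoned that the product would gain from a methyl group on a trigonal ring carbon and a more substituted double bond. It reasoned that the formyl group would benefit from leaving the pyridyl group behind for C6. The step should be downhill.

How high, then, is the barrier? Energies are given in electronic energy at ωB97M-V/def2-TZVP//B3LYP-D3(BJ)/def2-SVP in the gas phase and a barrier is counted from the reactant at its lowest located minimum, unless something else is named. The calculation finds a barrier of 16.4 kcal/mol in electronic energy above the reactant at its lowest located minimum at ωB97M-V/def2-TZVP//B3LYP-D3(BJ)/def2-SVP in the gas phase. The blind forecast of 22.0 kcal/mol for the barrier in electronic energy above the reactant at its lowest located minimum at ωB97M-V/def2-TZVP//B3LYP-D3(BJ)/def2-SVP in the gas phase proved 5.6 kcal/mol too high.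

The same saddle point can be quoted at other levels of theory. Level after level on the same structures (the saddle point and the minima on both sides, from B3LYP-D3(BJ)/def2-SVP), the barrier in electronic energy above the reactant at its lowest located minimum in the gas phase reads 15.9 kcal/mol at B3LYP-D3(BJ)/def2-SVP, 14.4 kcal/mol at B3LYP/6-31G(d), 15.6 kcal/mol at B3LYP-D3(BJ)/def2-TZVP and 16.4 kcal/mol at ωB97M-V/def2-TZVP. What does each change of level do to the barrier? For the first comparison, in electronic energy in the gas phase, the change from B3LYP-D3(BJ)/def2-SVP to B3LYP/6-31G(d)//B3LYP-D3(BJ)/def2-SVP lowers the barrier, counted from the reactant at its lowest located minimum, by 1.5 kcal/mol. For the second, in electronic energy in the gas phase, the change from B3LYP-D3(BJ)/def2-SVP to B3LYP-D3(BJ)/def2-TZVP//B3LYP-D3(BJ)/def2-SVP moves the barrier, counted from the reactant at its lowest located minimum, by 0.3 kcal/mol: the two values count as about the same.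

Where does the step lead? The path closes with a reaction energy that comes to 1.8 kcal/mol in electronic energy between the minima at the two ends of the path at B3LYP-D3(BJ)/def2-SVP in the gas phase. The step has a reaction energy that comes to 1.6 kcal/mol in electronic energy between the minima at the two ends of the path at ωB97M-V/def2-TZVP//B3LYP-D3(BJ)/def2-SVP in the gas phase. The isomers show a reaction energy that comes to 1.6 kcal/mol in electronic energy between the reactant and the product, each at its lowest located minimum at ωB97M-V/def2-TZVP//B3LYP-D3(BJ)/def2-SVP in the gas phase. The blind forecast of -4.0 kcal/mol for the reaction energy in electronic energy between the reactant and the product, each at its lowest located minimum at ωB97M-V/def2-TZVP//B3LYP-D3(BJ)/def2-SVP in the gas phase proved 5.6 kcal/mol too low.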